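What do the drawn structures alone tell about this step? The reactant `C=[C:3]1[N:8]=[N:7][CH:4]=[C:6]1C` is a five-membered ring made of C3, N8, N7, C4 and C6. C3 carries a methylene group outside the ring, C6 carries a methyl group, and C4 carries a hydrogen. N8 and N7 are joined by a double bond, and N8 is the ring neighbour of C3.

The product `C=[C:3]=[C:6](C)[CH:4]=[N+:7]=[N-:8]` is an open chain. One ring bond is gone: C3-N8 breaks. C3 then stands between the outer methylene carbon and C6 with a double bond to each, so C3-C6 rises to a double bond. C6-C4 drops to a single bond. N8 ends the chain with a formal negative charge, and N7, now doubly bonded to C4, has a formal positive charge. The whole change is `C=[C:3]1[N:8]=[N:7][CH:4]=[C:6]1C>>C=[C:3]=[C:6](C)[CH:4]=[N+:7]=[N-:8]`.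

Before any energy can be quoted, a sceptic has to ask what kind of number it is and from where it is counted. Here the level is B3LYP-D3(BJ)/def2-SVP in the gas phase and the energies are given in electronic energy, unless something else is named; a barrier is counted from the minimum at the reactant end of the path. The saddle point and the minima on both sides were optimised at that level, and every other level named below is a single point on those geometries.

The open questions follow from that. How much of the barrier belongs to the molecule, and how much to the level chosen? What does leaving out the dispersion term do? What does each of the other two levels do?

Take the closest relative of the geometry's own level as the starting case: going from B3LYP-D3(BJ)/def2-SVP to B3LYP/def2-SVP//B3LYP-D3(BJ)/def2-SVP, in electronic energy in the gas phase, moves the barrier, counted from the minimum at the reactant end of the path, by 0.1 kcal/mol, which counts as about the same. Next comes a level with another name and another basis set: going from B3LYP-D3(BJ)/def2-SVP to M06-2X/def2-TZVP//B3LYP-D3(BJ)/def2-SVP, in electronic energy in the gas phase, raises the barrier, counted from the minimum at the reactant end of the path, by 5.8 kcal/mol. For the third, going from B3LYP-D3(BJ)/def2-SVP to ωB97M-V/def2-TZVP//B3LYP-D3(BJ)/def2-SVP, in electronic energy in the gas phase, raises the barrier, counted from the minimum at the reactant end of the path, by 6.5 kcal/mol.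

With the shifts known, what are the barriers themselves, in that order of levels? For the opening of the ring, on the geometries optimised at B3LYP-D3(BJ)/def2-SVP, the saddle point's and those of the minima on both sides, the barrier in electronic energy above the minimum at the reactant end of the path in the gas phase comes to 44.3 kcal/mol at B3LYP-D3(BJ)/def2-SVP, 44.4 kcal/mol at B3LYP/def2-SVP, 50.1 kcal/mol at M06-2X/def2-TZVP and 50.8 kcal/mol at ωB97M-V/def2-TZVP.

One question is left: where does the open chain lie relative to the ring? The reference calculation finds a 24.8 kcal/mol reaction energy in electronic energy between the minima at the two ends of the path at B3LYP-D3(BJ)/def2-SVP in the gas phase. Dropping the dispersion term leaves a 23.8 kcal/mol reaction energy in electronic energy between the minima at the two ends of the path at B3LYP/def2-SVP//B3LYP-D3(BJ)/def2-SVP in the gas phase. The next single points yield a 26.2 kcal/mol reaction energy in electronic energy between the minima at the two ends of the path at M06-2X/def2-TZVP//B3LYP-D3(BJ)/def2-SVP in the gas phase. The final set of single points comes to a 29.8 kcal/mol reaction energy in electronic energy between the minima at the two ends of the path at ωB97M-V/def2-TZVP//B3LYP-D3(BJ)/def2-SVP in the gas phase.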